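`Brc1ccc([C:3]2=[CH:6][C@@H:4]3O[C@H:5]2[CH:9]=[CH:2]3)cc1`

Notes to self on this cleavage. C3 carries the bromophenyl ring and is double-bonded to C6, which bears only a hydrogen. C4 and C5 are the bridgeheads, with the oxygen spanning them. C4 is also bonded to C6 and C2, and C5 to C3 and C9. C2 and C9 share the other ring double bond. C3 is bonded directly to C5, and C4 is reached from C3 through C6.

The step as drawn: `Brc1ccc([C:3]2=[CH:6][C@@H:4]3O[C@H:5]2[CH:9]=[CH:2]3)cc1>>Brc1ccc(-[c:3]2[cH:6][cH:4]o[cH:5]2)cc1.[CH:2]#[CH:9]`. The step drawn here, read from left to right, is a retro-Diels-Alder loss of an alkyne from a 7-oxanorbornadiene to a furan. Two bonds break, C4-C2 and C5-C9. C2 and C9 leave as acetylene, and C3, C6, C4 and C5 stay with the oxygen as the furan ring.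

From the structures one would expect a single concerted stage with no intermediate, both bonds stretching within one event. The forecaster reasoned that the addition in the reverse direction would run downhill. It concluded that the step as drawn would cost energy and that the transition state would lie late. The forecaster guessed a barrier from what extruding a small alkyne from such a framework should cost. It reasoned that C4-C2 would change before C5-C9. Stretching C4-C2 first should spread radical character from C4 through C6 onto C3, where the aryl ring could stabilise it. Breaking C5-C9 first would place that character on C5 and C6, with the aryl group on the central carbon of the allylic unit, where it should give little help.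

Now the path itself. The level is B3LYP-D3(BJ)/def2-SVP in the gas phase and the energies are given in electronic energy, unless something else is named; a barrier is counted from the minimum at the reactant end of the path. The bond orders are of Wiberg's kind, in the IAO basis and the charges are IAO charges. For C4-C2 and C5-C9 near the saddle point, 51% into the stretch of the path in which the bonds change, the electronic energy at B3LYP-D3(BJ)/def2-SVP in the gas phase stands at 37.0 kcal/mol above the minimum at the reactant end of the path; C4-C2 is 2.22 Å long (bond order 0.38), C5-C9 is 2.08 Å long (0.44).

Where does the transition state lie? The transition state lies at 52% of the stretch of the path in which the bonds change. The blind forecast that the transition state would be late does not hold: judged by how far the bond changes have come, the transition state is central.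

The climb comes out as a 37.0 kcal/mol barrier in electronic energy above the minimum at the reactant end of the path at B3LYP-D3(BJ)/def2-SVP in the gas phase. Beside it stands a 41.7 kcal/mol barrier in electronic energy above the minimum at the reactant end of the path at ωB97M-V/def2-TZVP//B3LYP-D3(BJ)/def2-SVP in the gas phase. On the height, the blind forecast of 33.0 kcal/mol for the barrier in electronic energy above the minimum at the reactant end of the path at B3LYP-D3(BJ)/def2-SVP in the gas phase was 4.0 kcal/mol too low.

Do C4-C2 and C5-C9 change together or one after the other? C4-C2 is half changed at 43% of the stretch of the path in which the bonds change, and C5-C9 is half changed at 48% of that stretch. The blind forecast that C4-C2 would change before C5-C9 along the path has the numbers leaning in its favour: they put C4-C2 ahead, though not by enough on every measure for a firm call.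

Then the same two bonds, C4-C2 and C5-C9, once more: 99% into the stretch of the path in which the bonds change, the electronic energy at B3LYP-D3(BJ)/def2-SVP in the gas phase stands at 21.3 kcal/mol above the minimum at the reactant end of the path; C4-C2 is 2.66 Å long (bond order 0.05), C5-C9 is 2.60 Å long (0.05). At 99% of that stretch the path is not yet at its end: the energy there lies 9.8 kcal/mol above the minimum at the product end of the path. Overall the calculation finds a reaction energy of 11.5 kcal/mol in electronic energy between the minima at the two ends of the path at B3LYP-D3(BJ)/def2-SVP in the gas phase.

How many stages does the path run in? The blind forecast that the path would run in one stage holds: the path runs in one stage.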